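`O=[N+]([O-])[C:4]1=[CH:8][C@H:6]2CC[C@@H:7]1[C:5]2=[O:3]`

Let me start with what is drawn. A six-membered carbon ring carries a nitro group on C4. C4 is double-bonded to C8. C8 is bonded to C6, and C4 to C7. Two methylene carbons close the ring between C6 and C7. C6 and C7 are also both bonded to C5, the carbonyl carbon, which carries O3. So the carbonyl group is a one-atom bridge across the six-membered ring.

Now I write the reaction down: `O=[N+]([O-])[C:4]1=[CH:8][C@H:6]2CC[C@@H:7]1[C:5]2=[O:3]>>[O+:3]#[C-:5].O=[N+]([O-])[C:4]1=[CH:7]CC[CH:6]=[CH:8]1`

As drawn, from left to right, this step is a cheletropic loss of carbon monoxide from a cyclic ketone to a diene.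

I go through the bonds. C6-C5 breaks and C7-C5 breaks. C5 leaves with O3 as carbon monoxide, and C5-O3 rises to a triple bond. C6-C8 rises to a double bond, and C4-C7 rises to a double bond. C8-C4 drops to a single bond. The six-membered ring remains, with the nitro group still on C4.

I have one saddle point for this step. It and the minima on both sides were optimised at B3LYP-D3(BJ)/def2-SVP. Every other level here is a single point on those geometries. How large is the shift in the barrier at each of those levels? Which way does each shift go? And what reaction energy does each level give?

I fix my convention now: energies are given in electronic energy at B3LYP-D3(BJ)/def2-SVP in the gas phase, unless something else is named, and a barrier is counted from the reactant at its lowest located minimum.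

I begin with the basis set unchanged.
In electronic energy in the gas phase, the change from B3LYP-D3(BJ)/def2-SVP to B3LYP/def2-SVP//B3LYP-D3(BJ)/def2-SVP moves the barrier, counted from the reactant at its lowest located minimum, by 0.5 kcal/mol, which counts as about the same.

Now I change both functional and basis set.
In electronic energy in the gas phase, the change from B3LYP-D3(BJ)/def2-SVP to PBE0-D3(BJ)/def2-TZVP//B3LYP-D3(BJ)/def2-SVP raises the barrier, counted from the reactant at its lowest located minimum, by 4.5 kcal/mol.

I stay with that basis set for the next shift.
In electronic energy in the gas phase, the change from B3LYP-D3(BJ)/def2-SVP to ωB97M-V/def2-TZVP//B3LYP-D3(BJ)/def2-SVP raises the barrier, counted from the reactant at its lowest located minimum, by 3.6 kcal/mol.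

Last, the basis set changes back.
In electronic energy in the gas phase, the change from B3LYP-D3(BJ)/def2-SVP to ωB97X-D/def2-SVP//B3LYP-D3(BJ)/def2-SVP raises the barrier, counted from the reactant at its lowest located minimum, by 7.7 kcal/mol.

With the shifts settled, I turn to the barriers themselves, starting from the geometry's own level and keeping the same order. On the geometries optimised at B3LYP-D3(BJ)/def2-SVP, the saddle point's and those of the minima on both sides, the barrier in electronic energy above the reactant at its lowest located minimum in the gas phase comes to 30.1 kcal/mol at B3LYP-D3(BJ)/def2-SVP, 30.7 kcal/mol at B3LYP/def2-SVP, 34.6 kcal/mol at PBE0-D3(BJ)/def2-TZVP, 33.7 kcal/mol at ωB97M-V/def2-TZVP and 37.8 kcal/mol at ωB97X-D/def2-SVP.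

Now the two sides of the step: the starting ketone on one, carbon monoxide and the nitro-substituted diene as separate molecules on the other. For this step the calculation gives a 7.0 kcal/mol reaction energy in electronic energy between the separate, relaxed molecules of the two sides at B3LYP-D3(BJ)/def2-SVP in the gas phase. Next comes a 2.9 kcal/mol reaction energy in electronic energy between the separate, relaxed molecules of the two sides at B3LYP/def2-SVP//B3LYP-D3(BJ)/def2-SVP in the gas phase. Then I have a 13.7 kcal/mol reaction energy in electronic energy between the separate, relaxed molecules of the two sides at PBE0-D3(BJ)/def2-TZVP//B3LYP-D3(BJ)/def2-SVP in the gas phase. After that I note a 4.3 kcal/mol reaction energy in electronic energy between the separate, relaxed molecules of the two sides at ωB97M-V/def2-TZVP//B3LYP-D3(BJ)/def2-SVP in the gas phase. To close, I write down a 10.9 kcal/mol reaction energy in electronic energy between the separate, relaxed molecules of the two sides at ωB97X-D/def2-SVP//B3LYP-D3(BJ)/def2-SVP in the gas phase.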